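`c1ccc([CH:1]=[N+:4]=[N-:6])cc1.CC(=O)[C:9]#[CH:5]`

Which bonds change in this step, and what sits at the atoms that react?

A phenyl group sits on C1 of the diazo compound `c1ccc([CH:1]=[N+:4]=[N-:6])cc1`, and C1 carries one hydrogen as well. An acetyl group sits on C9 of the alkyne `CC(=O)[C:9]#[CH:5]`, and C5, the other alkyne carbon, carries one hydrogen. The product is `CC(=O)[C:9]1=[CH:5][N:6]=[N:4][C@@H:1]1c1ccccc1`.

As drawn, from left to right, this step is a 1,3-dipolar cycloaddition of a diazo compound to an alkyne.

In the diazo compound, C1 is joined by a double bond to N4, and N4 by a double bond to the terminal nitrogen N6. N4 bears the formal positive charge and N6 the formal negative one. In the alkyne, C9 and C5 share a triple bond. On the product side two new bonds stand: C1-C9 forms between the carbon bearing phenyl and the carbon bearing acetyl, and N6-C5 forms between the terminal nitrogen and the alkyne carbon with the hydrogen. These give a ring of five atoms: C1, C9, C5, N6 and N4. C1-N4 drops to a single bond, and C9-C5 is drawn double in the product. No bond is drawn as broken, and both formal charges are gone. C1 now has four different partners, phenyl, hydrogen, N4 and C9, and the product is drawn with one configuration at this centre.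

Both levels are run on one set of geometries, from B3LYP-D3(BJ)/def2-SVP; electronic energies in the gas phase are used throughout; reaction energies are differences between the separate, relaxed molecules of the two sides. At B3LYP-D3(BJ)/def2-SVP this step's reaction energy is -53.0 kcal/mol; at ωB97M-V/def2-TZVP it is -56.0 kcal/mol; the shift is -3.0 kcal/mol. Among the 479 steps counted for this class, the median shift is -2.4 kcal/mol, with eight of ten between -4.2 kcal/mol and -0.6 kcal/mol; among those counted, this step lies inside that span. Given a further step of the class, take 2.4 kcal/mol off the value at B3LYP-D3(BJ)/def2-SVP, and the result estimates that step's reaction energy at ωB97M-V/def2-TZVP, allowing 1.8 kcal/mol, as far as that span reaches from the median; the margin tells how well the one level can stand in for the other in this class, not how accurate either is. For this step the rule yields -53.0 kcal/mol less 2.4 kcal/mol, that is -55.4 kcal/mol; at ωB97M-V/def2-TZVP the calculation gives -56.0 kcal/mol; the difference, 0.6 kcal/mol, is inside the margin.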